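Start with what sits on and next to the reacting carbons in `C[C:3](C)=[C:1]=O.C[Si](C)(C)[C:9]#[CH:7]>>C[Si](C)(C)[C:9]1=[CH:7][C:1](=O)[C:3]1(C)C`: two methyl groups on C3, the oxygen on C1, a trimethylsilyl group on C9, and one hydrogen on C7. The step drawn here, read from left to right, is a [2+2] cycloaddition of a ketene with an alkyne to a cyclobutenone.

The left-hand molecule is dimethylketene. Its backbone is a chain of three atoms: C3 doubly bonded to C1, and C1 doubly bonded to oxygen. C1 bears no hydrogen, and its only neighbours are C3 and the oxygen. C3 has three neighbours, C1 and the two methyl carbons, and also bears no hydrogen.

The right-hand molecule is trimethylsilylacetylene, a terminal alkyne. C7 and C9 are joined by the triple bond. C7 is the open end of the alkyne and bears its hydrogen. C9 bears the silicon, and the silicon carries three methyl groups.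

Watch the pairing of the atoms, since it is easy to swap when redrawing this. Two bonds form, and each links one molecule to the other. C3-C9 forms between the dimethyl-substituted ketene carbon and the silicon-bearing alkyne carbon. C1-C7 forms between the ketene carbon that holds the oxygen and the alkyne carbon that holds the hydrogen. C3-C1 drops to a single bond, and C7-C9 drops from triple to double. No bond is marked as breaking, and the carbon-oxygen bond is drawn double on both sides.

New in the product is a four-membered carbon ring, running C1, C3, C9, C7 and back to C1. C1 is now a ring ketone carbon, C3 has four carbon neighbours, and the ring's double bond lies between C7 and C9.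

B3LYP-D3(BJ)/def2-SVP for energies, geometries and harmonic frequencies alike, ideal gases at 298.15 K and 1 atm each; in this class two molecules meet at the saddle point, and barriers count from the separated molecules. From electronic to Gibbs free energy a barrier adds three changes: zero-point energy, thermal enthalpy, and entropy times minus the temperature. In electronic energy 16.9 kcal/mol, in free energy 28.7 kcal/mol: this reaction's correction comes to +11.8 kcal/mol. By itself the entropy term is +11.8 kcal/mol: two molecules that moved freely are one unit at the saddle point, and that motion is now vibration. Four in five of 70 counted reactions of the class show a correction from +10.2 kcal/mol to +13.6 kcal/mol, median +11.9 kcal/mol; here it lies inside that range. A margin of 1.7 kcal/mol around the electronic barrier plus 11.9 kcal/mol took in at least four in five of these reactions: keep it for a further reaction. 16.9 kcal/mol plus 11.9 kcal/mol makes 28.8 kcal/mol; computed: 28.7 kcal/mol; the gap, 0.1 kcal/mol, lies inside the margin.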